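On seeing the two structures, the forecaster thought of the sulfur atom before anything else. The step as drawn is `O=CC1(C=O)CC(=[S:9])C1.CC(C)[C:4](=[O:8])[O:7][OH:5]>>O=CC1(C=O)CC(=[S:9]=[O:5])C1.CC(C)[C:4]([OH:8])=[O:7]`. The step drawn here, read from left to right, is an oxidation of a thiocarbonyl compound at sulfur to a sulfine (a thiocarbonyl oxide) by a peracid. Partner A is `O=CC1(C=O)CC(=[S:9])C1`, which bears S9, and partner B is `CC(C)[C:4](=[O:8])[O:7][OH:5]`, which bears H5, C4, O5, O7 and O8.

Partner A is a four-membered carbon ring. Its thiocarbonyl carbon stands across the ring from the carbon that bears two aldehyde groups. Partner B is a peracid: C4 carries an isopropyl group and a double bond to O8, and O7 leads on to O5 and H5. Four bonds are in play in the drawing: S9-O5 forms, H5-O8 forms, O5-H5 breaks and O5-O7 breaks.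

The forecaster pictured S9 as a soft nucleophile attacking O5 along the line of the O5-O7 bond. It reasoned that H5 would swing over to O8 as the oxygen left. The forecaster argued that the leaving fragment should then depart as a neutral acid. It thought that this hydrogen shift should spare the step any price for charge separation.

The substituents were expected to matter only mildly. The isopropyl group on C4 should make the peroxide slightly less electrophilic than the most reactive peracids. The two aldehyde groups should take a little from the nucleophilicity of S9. The forecaster judged that the sulfur would remain a good donor all the same. It concluded that the barrier should sit somewhat above those of the lowest peracid oxidations.

The forecaster also pictured the saddle point itself. It expected H5 to stay essentially bonded to O5, with that bond only slightly stretched. It reasoned that the forming S9-O5 bond should still be long there, well beyond its final length. The forecaster concluded that the transition state should be early.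

Here the structures end and the calculation starts, and the height of the climb is the natural place to begin. Unless something else is named, an energy here is an electronic energy with zero-point energy at ωB97M-V/def2-TZVP on geometries from B3LYP-D3(BJ)/def2-SVP in the gas phase and a barrier is counted from the complex of the two partners. For this oxygen transfer the calculation finds a barrier that comes to 24.4 kcal/mol above the complex of the two partners, in electronic energy with zero-point energy at ωB97M-V/def2-TZVP//B3LYP-D3(BJ)/def2-SVP in the gas phase. The blind forecast of 12.0 kcal/mol for the barrier in electronic energy with zero-point energy above the complex of the two partners at ωB97M-V/def2-TZVP//B3LYP-D3(BJ)/def2-SVP in the gas phase proved 12.4 kcal/mol too low.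

The step as a whole comes with a reaction energy that comes to -49.4 kcal/mol between the minima at the two ends of the path, in electronic energy with zero-point energy at ωB97M-V/def2-TZVP//B3LYP-D3(BJ)/def2-SVP in the gas phase. The path has a single stage, and the saddle point carries a single imaginary frequency of 339i cm-1. What moves in that mode? Of the stretching of the four forming and breaking bonds in the imaginary mode, S9-O5 makes up 51%, and of the stretching of the four forming and breaking bonds in the imaginary mode, O5-O7 makes up 45%. Of the stretching of the four forming and breaking bonds in the imaginary mode, O5-H5 makes up 0%.

Now the distances, one bond at a time, starting with the sulfur and the oxygen it takes up. The new bond settles at an S9-O5 distance of 1.53 Å at the product end of the path. The optimised structure has an S9-O5 distance of 2.15 Å at the transition state. The forecast of 2.05 Å for S9-O5 proved 0.10 Å too short, which counts as a hit.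

The hydrogen on the peroxide comes next. Its bond starts from an O5-H5 distance of 0.99 Å at the reactant end of the path. The computed saddle point has an O5-H5 distance of 1.00 Å at the transition state. The forecast of 1.02 Å for O5-H5 proved 0.02 Å too long, which counts as a hit.

The peroxide link begins with an O5-O7 distance of 1.43 Å at the reactant end of the path and stands at an O5-O7 distance of 1.87 Å at the transition state. At the far end of the hydrogen's trip, the structure shows an H5-O8 distance of 1.69 Å, and the finished bond has an H5-O8 distance of 1.00 Å at the product end of the path.

Distances are only part of what a chemist wants from this structure, so charges and bond orders come next. Here the bond orders are of Wiberg's kind, in the IAO basis and the charges are IAO charges, at B3LYP-D3(BJ)/def2-SVP. The sulfur enters as S9 with a charge of -0.02 e at the reactant end of the path and appears as S9 with a charge of 0.30 e at the transition state. Across the two molecules, partner A has given up 0.45 e of charge at the transition state, and partner B has taken up 0.45 e of charge at the transition state.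

How far has each bond come? The optimised structure has S9-O5 with a bond order of 0.47 at the transition state and O5-O7 with a bond order of 0.47. Beside these stand O5-H5 with a bond order of 0.73 and H5-O8 with a bond order of 0.13. S9-O5 has covered 38% of the way to its product bond order, and O5-O7 has covered 52% of the way to its product bond order. O5-H5 has covered 5% of the way to its product bond order, and H5-O8 has covered 18% of the way to its product bond order. Over the whole set of changes, the four forming and breaking bonds have made 28% of their change in bond order on average, and the calculation adds a synchronicity of 0.61 at the transition state. The blind forecast that the transition state would be early holds: the saddle point is early.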